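How far along its path does the saddle point of this ketene and alkyne step lie, and does it go with the rest of its class?

Let us start at the reactant end of the path, where no bond has started to change and two separate molecules are all there is, and write the whole step down: `C[C:7](C)=[C:5]=O.C[C:2]#[C:3]C(F)F>>C[C:7]1(C)[C:5](=O)[C:2](C)=[C:3]1C(F)F`. The step drawn here, read from left to right, is a [2+2] cycloaddition of a ketene with an alkyne to a cyclobutenone.

Take the ketene. It is a chain of three atoms joined by two double bonds: C7, then C5, then the oxygen. C7 bears two methyl groups, so it carries no hydrogen. C5 stands between C7 and the oxygen and carries no group of its own.

Now the alkyne. C2 and C3 are the two carbons of its triple bond. C2 bears a methyl group. C3 bears a difluoromethyl group, a carbon with two fluorines and one hydrogen. The two ends of the triple bond carry different groups, so the labels matter when we ask which atom joins which.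

Read the labels across the arrow. C7-C3 forms as a new bond between the carbon with the two methyl groups and the carbon with the difluoromethyl group. C5-C2 forms as a new bond between the carbon holding the oxygen and the carbon with the methyl group. Two bonds form, then, and none breaks: no atom leaves, and the product holds every atom of the two reactants.

The other two changes are changes of order. C7-C5 drops to a single bond, while C5 keeps its double bond to the oxygen. C2-C3 is a triple bond in the alkyne and a double bond in the product.

Now walk around the product: C7, C5, C2, C3 and back to C7. That is a ring of four atoms. C7 holds four carbons: its two methyl groups, C5 and C3. C5 is the ring's carbonyl carbon, with C7 on one side and C2 on the other. C2 keeps its methyl group and C3 keeps its difluoromethyl group, one on each end of the ring's double bond. C2, with its methyl group, is the ring neighbour of C5, and C3, with its difluoromethyl group, is the ring neighbour of C7.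

Counted from the complex of the two partners, the energies are electronic, at B3LYP-D3(BJ)/def2-SVP in the gas phase; how far a bond has come is measured by the share made of its change in Wiberg bond order from end to end of the path. This step's barrier is 29.6 kcal/mol and its reaction energy -41.3 kcal/mol. The saddle point in numbers: C7-C3 2.72 Å (bond order 0.18) and C5-C2 1.72 Å (bond order 0.57). 38%: so far, on the mean, the two forming bonds have come at the saddle point; over 39 steps of the class, computed alike, the median is 42%, and the middle eight tenths run from 29% to 46%: this step lies inside that span. Of these steps the half with a reaction energy of -40.0 kcal/mol or under has its saddle points at a median of 36%, the other half at 45%: in this class the bonds have come less far at the saddle points of the more downhill steps; this step is of the more downhill half. Taken class by class, 154 classes computed alike: the classes' saddle points lie at a median of 26% in the third with the most downhill median reaction energies (-108.0 kcal/mol to -35.0 kcal/mol), 39% in the middle third, 51% in the third at the uphill end (-10.0 kcal/mol to +38.3 kcal/mol); this step's class, at -40.0 kcal/mol, belongs to the first third; for related steps textbooks know this direction, the more downhill the earlier the saddle point, as the Hammond postulate. Of every 100 steps of this step's class 0 have the bond in C7-C3's place further along at the saddle point, 97 the one in C5-C2's place, and in 3 the two are level or no call can be made; in this step C5-C2 is the further along. In this step's class the bonds have come within 13 points of the class's median in eight of ten or more of the steps: so much to allow for on a next step of the class; less far the more downhill that next step is.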